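Question: for the cycloaddition `N#C[C:8]([CH:6]=[CH2:3])=[CH2:2].C1CC1[CH:7]=[O:9]>>N#C[C:8]1=[CH:6][CH2:3][C@@H:7](C2CC2)[O:9][CH2:2]1`, how high is the barrier at each of the levels applied to one set of optimised geometries, and by how much does each of these levels differ from the level of the geometries?

The bonds change within a ring of six reacting atoms at the saddle point, made up of C2, C8, C6 and C3 of the diene `[CH2:3]=[CH:6][C:8](=[CH2:2])C#N` and of C7 and O9 of the aldehyde `[O:9]=[CH:7]C1CC1`. The shape of this saddle point is exo. Reading round the ring from the drawn structures: C3-C7 forms and C2-O9 forms, so two new bonds join the two molecules. Inside the diene, C3-C6 drops to a single bond, C8-C2 drops to a single bond, and C6-C8 rises to a double bond. In the aldehyde, C7-O9 drops to a single bond. The cyano group stays on C8 and the cyclopropyl group stays on C7; neither takes part in the bond changes. The product `N#CC1=CC[C@@H](C2CC2)OC1` holds a ring with one oxygen atom and one double bond.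

The saddle point and the minima on both sides were optimised at B3LYP-D3(BJ)/def2-SVP in the gas phase; each other level enters as a single point on those geometries. What is open is this: how high is the barrier at the level of the geometries, what does each other level give for it, and in which direction and by how much does each shift go?

A convention comes ahead of the energies: unless something else is named, an energy here is an electronic energy at B3LYP-D3(BJ)/def2-SVP in the gas phase, and a barrier is counted from the separated molecules.

For the barriers, on the geometries optimised at B3LYP-D3(BJ)/def2-SVP, the saddle point's and those of the minima on both sides, the barrier in electronic energy above the separated molecules in the gas phase comes to 23.3 kcal/mol at B3LYP-D3(BJ)/def2-SVP, 27.2 kcal/mol at M06-2X/6-311+G(d,p), 23.0 kcal/mol at PBE0-D3(BJ)/def2-TZVP, 28.4 kcal/mol at ωB97M-V/def2-TZVP and 26.7 kcal/mol at ωB97X-D/def2-SVP.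

The reaction energies have their own paragraph. For the level of the geometries the calculation finds a -25.1 kcal/mol reaction energy in electronic energy between the separate, relaxed molecules of the two sides at B3LYP-D3(BJ)/def2-SVP in the gas phase. Next stands a -26.4 kcal/mol reaction energy in electronic energy between the separate, relaxed molecules of the two sides at M06-2X/6-311+G(d,p)//B3LYP-D3(BJ)/def2-SVP in the gas phase. The third entry is a -29.5 kcal/mol reaction energy in electronic energy between the separate, relaxed molecules of the two sides at PBE0-D3(BJ)/def2-TZVP//B3LYP-D3(BJ)/def2-SVP in the gas phase. Then comes a -25.9 kcal/mol reaction energy in electronic energy between the separate, relaxed molecules of the two sides at ωB97M-V/def2-TZVP//B3LYP-D3(BJ)/def2-SVP in the gas phase. The final entry is a -30.9 kcal/mol reaction energy in electronic energy between the separate, relaxed molecules of the two sides at ωB97X-D/def2-SVP//B3LYP-D3(BJ)/def2-SVP in the gas phase.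

Now the shifts of the barrier, with the levels taken in the same order. Set against B3LYP-D3(BJ)/def2-SVP, M06-2X/6-311+G(d,p)//B3LYP-D3(BJ)/def2-SVP raises the barrier, counted from the separated molecules, by 3.9 kcal/mol, both in electronic energy in the gas phase. Set against B3LYP-D3(BJ)/def2-SVP, PBE0-D3(BJ)/def2-TZVP//B3LYP-D3(BJ)/def2-SVP moves the barrier, counted from the separated molecules, by 0.3 kcal/mol, which counts as about the same, both in electronic energy in the gas phase. Set against B3LYP-D3(BJ)/def2-SVP, ωB97M-V/def2-TZVP//B3LYP-D3(BJ)/def2-SVP raises the barrier, counted from the separated molecules, by 5.1 kcal/mol, both in electronic energy in the gas phase. Set against B3LYP-D3(BJ)/def2-SVP, ωB97X-D/def2-SVP//B3LYP-D3(BJ)/def2-SVP raises the barrier, counted from the separated molecules, by 3.5 kcal/mol, both in electronic energy in the gas phase.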